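Student: Which bonds change in this step, and what margin do I keep for a further step of its class?

Tutor: Begin with the groups on the atoms that react. The first molecule is `C=C/[CH:9]=[N+:8](\C)[CH2-:5]`: C9 carries a vinyl group and one hydrogen, N8 carries a methyl group and the formal positive charge, and C5 is a methylene end with the formal negative charge. The second molecule is `Cl[C:6]#[CH:3]`, where a triple bond joins C6, which carries chlorine, to C3, which carries hydrogen. The product is `C=C[C@@H:9]1[N:8](C)[CH2:5][C:6](Cl)=[CH:3]1`. The step drawn here, read from left to right, is a 1,3-dipolar cycloaddition of an azomethine ylide to an alkyne. C9-C3 forms and C5-C6 forms, and these two new bonds close a ring of five atoms: C9, N8, C5, C6 and C3. C9-N8 drops to a single bond, and C3-C6 is a double bond on the product side. No bond breaks as drawn. The product has no formal charges, and C9 is a stereocentre.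

The comparison is of electronic energies in the gas phase; reaction energies are differences between the separate, relaxed molecules of the two sides; both levels are run on one set of geometries, from B3LYP-D3(BJ)/def2-SVP. From M06-2X/def2-TZVP to ωB97M-V/def2-TZVP this step's reaction energy goes from -83.6 kcal/mol to -90.6 kcal/mol: a shift of -7.0 kcal/mol. Among the 482 steps counted for this class, the median shift is -5.5 kcal/mol and eight of ten fall between -6.7 kcal/mol and -4.3 kcal/mol; among those counted, this step lies under that span. For a further step of this class, take 5.5 kcal/mol off its reaction energy at M06-2X/def2-TZVP to estimate the one at ωB97M-V/def2-TZVP, allowing 1.2 kcal/mol (how far that span reaches from its median); that margin is on the change of level alone. On this step: -83.6 kcal/mol less 5.5 kcal/mol gives -89.1 kcal/mol; the calculation at ωB97M-V/def2-TZVP has -90.6 kcal/mol; the two values lie 1.5 kcal/mol apart, outside the margin.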